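Let us start with what the forecaster had in front of it: the two structures, the bonds that change, the level and the medium. It had no number from any calculation. We put the same drawing on the board: `C[Si](C)(C)[N:8]=[N+:6]=[N-:7].C1COC([C:3]#[CH:2])O1>>C[Si](C)(C)[n:8]1[n:6][n:7][c:3](C2OCCO2)[cH:2]1`.

The step drawn here, read from left to right, is a 1,3-dipolar cycloaddition of an azide to an alkyne.

Partner A is `C[Si](C)(C)[N:8]=[N+:6]=[N-:7]`, which bears N6, N7 and N8, and partner B is `[CH:2]#[C:3]C1OCCO1`, which bears C2 and C3.

Let us read the drawing slowly. In partner A the silicon, with its three methyl groups, sits on N8. N6 stands in the middle of the nitrogen chain with a formal positive charge, and N7 at the end carries a formal negative charge. In partner B, C2 is the terminal carbon with its hydrogen, and C3 carries the dioxolane ring. Two bonds form, N8-C2 and N7-C3. The ring on the right of the arrow has five atoms, three of them nitrogen and two of them carbon.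

Now the forecaster's reasoning, with the calculation kept covered for the moment. The forecaster reasoned that both partners had to bend out of linearity before the new bonds could form. The forecaster judged the silyl group on N8 a weak electronic perturbation and the acetal on C3 only mildly electron-withdrawing. The forecaster concluded that neither group would lower the barrier much. Then the forecaster guessed a value for the barrier.

The forecaster expected N7-C3 to run ahead of N8-C2 because the silicon group should slow N8-C2. The forecaster also reasoned that the acetal on C3 would favour N7-C3 electronically. Then the forecaster guessed a length for each bond, with N7-C3 the shorter of the two.

The forecaster reasoned that a strongly exothermic reaction that still needed bending would be neither clearly early nor clearly late. The forecaster concluded that the transition state would be central.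

Now we uncover the saddle point. The calculation places N7-C3 at 2.16 Å at the transition state. The forecast of 2.20 Å for N7-C3 is 0.04 Å longer than the calculated value and counts as a hit. On the silicon side, the optimised structure has N8-C2 at 2.16 Å. The forecast of 2.32 Å for N8-C2 is 0.16 Å longer than the calculated value.

Next we ask how much bonding sits at that geometry. Charges are IAO charges and bond orders are Wiberg bond orders in the IAO basis, at B3LYP-D3(BJ)/def2-SVP. Across the new ring we read N8-C2 with a bond order of 0.30 at the transition state and N7-C3 with a bond order of 0.30. Inside the two partners we find N8-N6 with a bond order of 1.49, N6-N7 with a bond order of 2.10 and C2-C3 with a bond order of 2.53. We stay at this point for the charge: partner A has given up 0.03 e of charge at the transition state, and partner B has taken up 0.03 e of charge at the transition state.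

How far have the new bonds come? N8-C2 stands at 24% of its change in bond order at the transition state, and N7-C3 stands at 23% of its change in bond order. The two forming bonds have made 23% of their change in bond order on average. The blind forecast that the transition state would be central does not hold: the transition state is early.

What does the whole path look like? Along the path the bonds change in one stage, and along the path N8-C2 and N7-C3 change together. At the other end the optimised structure has N8-C2 at 1.36 Å at the product end of the path and N7-C3 at 1.36 Å.

Let us write the frontier orbitals in a corner of the board. Partner A brings the HOMO of partner A at -7.1 eV at B3LYP-D3(BJ)/def2-SVP and the LUMO of partner A at 0.0 eV at B3LYP-D3(BJ)/def2-SVP. Partner B brings the HOMO of partner B at -7.3 eV at B3LYP-D3(BJ)/def2-SVP and the LUMO of partner B at 0.6 eV at B3LYP-D3(BJ)/def2-SVP. Setting one against the other, the gap from the HOMO of partner B to the LUMO of partner A at B3LYP-D3(BJ)/def2-SVP, 7.3 eV, is smaller than the gap from the HOMO of partner A to the LUMO of partner B at B3LYP-D3(BJ)/def2-SVP, 7.7 eV.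

Energies come last on our board. Unless something else is named, barriers are counted from the complex of the two partners and given in electronic energy, in the gas phase, at ωB97M-V/def2-TZVP//B3LYP-D3(BJ)/def2-SVP. For the step as a whole, the calculation gives a reaction energy of -64.5 kcal/mol at ωB97M-V/def2-TZVP//B3LYP-D3(BJ)/def2-SVP in the gas phase, in electronic energy, between the minima at the two ends of the path. For the saddle point we write down a 26.4 kcal/mol barrier at ωB97M-V/def2-TZVP//B3LYP-D3(BJ)/def2-SVP in the gas phase, in electronic energy, above the complex of the two partners. The blind forecast of 24.0 kcal/mol for the barrier in electronic energy above the complex of the two partners at ωB97M-V/def2-TZVP//B3LYP-D3(BJ)/def2-SVP in the gas phase lies 2.4 kcal/mol under the calculated value.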